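Step to remember, `C/[C:1]([CH3:2])=[O+:6]/[O-:8]>>C[C:1](=[CH2:2])[O:6][OH:8]`: H2-O8 is the new bond to make, and H2-C2 is the bond to break. As drawn, from left to right, this step is a 1,4-shift of a hydrogen from the syn alkyl group of a carbonyl oxide to its end oxygen. On the left stands the carbonyl oxide `C[C:1]([CH3:2])=[O+:6][O-:8]`: C1 carries two methyl groups and is double-bonded to O6, and O6, formally positive, is singly bonded to O8, formally negative. C2 is the carbon of one of those methyl groups, and H2 is one of its three hydrogens. On the right stands `[CH2:2]=[C:1](C)[O:6][OH:8]`, a hydroperoxide on an alkene carbon, with both formal charges gone. H2 passes from C2 to O8, which ends up as a hydroxyl oxygen joined to O6. C2-C1 rises to a double bond, leaving C2 as a methylene end with two hydrogens. C1-O6 drops to a single bond. In the product C1 carries C2, the remaining methyl group and O6. The energies are electronic, in the gas phase; the geometries come from B3LYP-D3(BJ)/def2-SVP and stay the same at both levels; each reaction energy is taken between the reactant and the product, each at its lowest located minimum. At M06-2X/def2-TZVP this step's reaction energy is -19.1 kcal/mol; at ωB97M-V/def2-TZVP it is -17.6 kcal/mol: the reaction energy shifts by +1.5 kcal/mol. Within the class, over 62 counted steps, the shift has its median at +1.7 kcal/mol; +1.3 kcal/mol to +2.2 kcal/mol holds eight of ten; this step is among those counted and lies inside that span. For a further step of this class, its reaction energy at M06-2X/def2-TZVP plus 1.7 kcal/mol stands for the one at ωB97M-V/def2-TZVP, allowing 0.5 kcal/mol, that span's farthest reach from its median; that margin is on the change of level alone. On this step: -19.1 kcal/mol plus 1.7 kcal/mol gives -17.4 kcal/mol; the value computed at ωB97M-V/def2-TZVP is -17.6 kcal/mol, 0.2 kcal/mol away, inside the margin.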